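Which bonds have to be made and broken, and between which labelled atoms, in `CCOC(=O)[CH2:6][C:1](=[O:8])[N-:3][N+:2](C)(C)C>>CCOC(=O)[CH2:6][N:3]=[C:1]=[O:8].C[N:2](C)C`? As drawn, from left to right, this step is a Curtius-type rearrangement of an N-acyl aminimide, the carbon group passing from the acyl carbon to nitrogen as the tertiary amine leaves. Three bonds of the drawing are at stake: C6-N3 forms, C6-C1 breaks and N3-N2 breaks. What, then, is the starting molecule? It is a single species carrying both formal charges: N3 bears the negative one, N2 the positive one, and the two nitrogens are bonded to each other. N2 carries three methyl groups. N3 has C1 as its other neighbour, and C1 is an acyl carbon with O8 doubly bonded to it. What sits on the remaining side of C1? You find C6, a methylene carbon, whose other neighbour is the carbonyl carbon of an ethyl ester. And the products? There are two, both uncharged as drawn. One is trimethylamine, with N2 as its nitrogen. The other is an isocyanate: N3 is bonded to C6 on one side and to C1 on the other, C1-N3 rises to a double bond, and C1 carries double bonds to both N3 and O8. Every barrier here is an electronic energy at B3LYP-D3(BJ)/def2-SVP; each barrier stands above the reactant at its lowest located minimum; the structures are the gas-phase ones throughout, and a solvent model is laid on them in single-point calculations. This step has a barrier of 35.0 kcal/mol in the gas phase and one of 38.5 kcal/mol in a conductor-like polarizable continuum model of toluene, a shift of +3.5 kcal/mol with the change of medium. In the class as counted, 33 steps, the shifts centre on a median of +2.9 kcal/mol, with eight of ten inside +2.3 kcal/mol to +3.2 kcal/mol; this step is one of the counted; it lies above that span. When a further step of the class is taken up, the barrier in the gas phase plus 2.9 kcal/mol serves as the estimate of the one in the conductor-like model of toluene, plus or minus 0.6 kcal/mol, the farthest that the span runs from its median; no error of a continuum model is in that margin, only the spread of the shift. Carried out on this step, the rule gives 35.0 kcal/mol plus 2.9 kcal/mol, that is 37.9 kcal/mol; the calculation in the conductor-like model of toluene gives 38.5 kcal/mol, so that 0.6 kcal/mol lies between the two, inside the margin; with nothing added the gap would be 3.5 kcal/mol; a step past the span's end nearer the median may still be inside the margin, which goes by the longer side.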